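A: Here is the step: `C/[CH:9]=[C:3](F)/[CH:4]=[CH:6]\[CH3:1]>>C[CH2:9]/[C:3](F)=[CH:4]\[CH:6]=[CH2:1]`. The bond H1-C9 has to form and the bond H1-C1 has to break.

B: What lies between those two carbons?

A: C1 is the methyl carbon at one end of the chain, and C6, C4 and C3 stand between it and C9. C3 carries the fluorine on both sides of the arrow, and C9 carries a methyl group on both sides.

B: And what happens to the carbon chain when H1 moves across?

A: C1-C6 rises to a double bond and C4-C3 rises to a double bond. C6-C4 drops to a single bond and C3-C9 drops to a single bond.

A: As drawn, from left to right, this step is a [1,5]-sigmatropic hydrogen shift.

B: Where do the structures for the energies come from?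

A: The saddle point and the minima on both sides were optimised at B3LYP-D3(BJ)/def2-SVP. Every other level here is a single point on those structures.

B: Then I have three questions. How high is the barrier for moving H1 from C1 to C9? What is the reaction energy between the two ends? And how far do those two numbers differ from level to level?

A: Start at the level of the optimisation. The level is B3LYP-D3(BJ)/def2-SVP in the gas phase, the energies are given in electronic energy and a barrier is counted from the reactant at its lowest located minimum, unless something else is named. The calculation gives a barrier of 37.4 kcal/mol in electronic energy above the reactant at its lowest located minimum at B3LYP-D3(BJ)/def2-SVP in the gas phase. Beside it, the two ends of the step are separated by a 1.6 kcal/mol reaction energy in electronic energy between the reactant and the product, each at its lowest located minimum at B3LYP-D3(BJ)/def2-SVP in the gas phase.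

B: Now take the structures as they are and replace the energy method. Which level comes next?

A: PBE0-D3(BJ)/def2-SVP, with the basis set of the optimisation. For the saddle point it yields a barrier of 35.9 kcal/mol in electronic energy above the reactant at its lowest located minimum at PBE0-D3(BJ)/def2-SVP//B3LYP-D3(BJ)/def2-SVP in the gas phase. For the two ends it yields a 1.9 kcal/mol reaction energy in electronic energy between the reactant and the product, each at its lowest located minimum at PBE0-D3(BJ)/def2-SVP//B3LYP-D3(BJ)/def2-SVP in the gas phase.

B: And the shift against the starting level?

A: From B3LYP-D3(BJ)/def2-SVP to PBE0-D3(BJ)/def2-SVP//B3LYP-D3(BJ)/def2-SVP the barrier, counted from the reactant at its lowest located minimum, falls by 1.5 kcal/mol; both barriers are in electronic energy in the gas phase.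

B: Keep that name and replace the basis set. What comes out?

A: On the same structures, PBE0-D3(BJ)/def2-TZVP yields a barrier of 35.9 kcal/mol in electronic energy above the reactant at its lowest located minimum at PBE0-D3(BJ)/def2-TZVP//B3LYP-D3(BJ)/def2-SVP in the gas phase. The step then carries a 0.7 kcal/mol reaction energy in electronic energy between the reactant and the product, each at its lowest located minimum at PBE0-D3(BJ)/def2-TZVP//B3LYP-D3(BJ)/def2-SVP in the gas phase. From B3LYP-D3(BJ)/def2-SVP to PBE0-D3(BJ)/def2-TZVP//B3LYP-D3(BJ)/def2-SVP the barrier, counted from the reactant at its lowest located minimum, falls by 1.5 kcal/mol; both barriers are in electronic energy in the gas phase.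

B: One more name remains, with that same basis set. What are its numbers for this saddle point?

A: Here the calculation arrives at a barrier of 39.6 kcal/mol in electronic energy above the reactant at its lowest located minimum at ωB97M-V/def2-TZVP//B3LYP-D3(BJ)/def2-SVP in the gas phase. The two ends stand at a 0.1 kcal/mol reaction energy in electronic energy between the reactant and the product, each at its lowest located minimum at ωB97M-V/def2-TZVP//B3LYP-D3(BJ)/def2-SVP in the gas phase.

B: And its shift?

A: From B3LYP-D3(BJ)/def2-SVP to ωB97M-V/def2-TZVP//B3LYP-D3(BJ)/def2-SVP the barrier, counted from the reactant at its lowest located minimum, rises by 2.2 kcal/mol; both barriers are in electronic energy in the gas phase.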